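The first reactant, `c1ccc([N+:8](=[CH2:7])[O-:5])cc1`, carries a phenyl ring on the positively charged nitrogen N8, which is double-bonded to the unsubstituted methylene carbon C7 and single-bonded to the negatively charged oxygen O5. The second reactant, `CC/[CH:4]=[CH:6]/C=O`, is an alkene in which C4 bears an ethyl group and C6 bears a formyl group, the two groups standing trans across the double bond. In the product, `CC[C@H:4]1[CH2:7][N:8](c2ccccc2)[O:5][C@@H:6]1C=O`, these atoms are found in one saturated ring of five members, with the ethyl group still on C4, the formyl group still on C6 and the phenyl ring still on N8. Reading the drawn structures against each other gives the list of changes. Two bonds form: C7-C4 forms between the methylene carbon and the ethyl-bearing alkene carbon, and O5-C6 forms between the oxygen and the formyl-bearing alkene carbon. C7-N8 drops to a single bond, and C4-C6 drops to a single bond as well. At the transition state the reacting atoms form a ring of five atoms, and the arrangement is exo, with the unsaturated aldehyde s-cis.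

Three questions are left open by the drawings. Where on the path does the transition state lie? How high is the barrier? Do the two new bonds close together or one after the other?

Two conventions are needed for the walk along the path. For the bonds, by bond order is meant the Wiberg bond order in the IAO basis, by charge the IAO charge. For the energies, the level is B3LYP-D3(BJ)/def2-SVP in the gas phase and the energies are given in electronic energy, unless something else is named; a barrier is counted from the complex of the two partners.

The place to look near the reactant end is the pair of gaps that the new bonds have to close, one at the methylene carbon and one at the oxygen. In the calculation, 25% into the stretch of the path in which the bonds change, the electronic energy at B3LYP-D3(BJ)/def2-SVP in the gas phase stands at 6.0 kcal/mol above the complex of the two partners; C7-C4 is 2.37 Å long (bond order 0.18), O5-C6 is 2.51 Å long (0.10).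

Next comes the top of the profile. As for its position, the transition state comes at 43% of the stretch of the path in which the bonds change. The computed path passes there over an 8.6 kcal/mol barrier in electronic energy above the complex of the two partners at B3LYP-D3(BJ)/def2-SVP in the gas phase. A single-point energy on the same geometries yields a 13.3 kcal/mol barrier in electronic energy above the complex of the two partners at ωB97M-V/def2-TZVP//B3LYP-D3(BJ)/def2-SVP in the gas phase.

Beyond the top, the same two contacts are the thing to watch, now with the energy measured against the starting complex once again. On the product side, 75% into the stretch of the path in which the bonds change, the electronic energy at B3LYP-D3(BJ)/def2-SVP in the gas phase stands at 1.3 kcal/mol below the complex of the two partners; C7-C4 is 1.61 Å long (bond order 0.88), O5-C6 is 2.02 Å long (0.53).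

The question of sequence remains, and it concerns the carbon-carbon contact and the oxygen-carbon contact as they develop over the whole stretch. The bond orders settle it: along the path O5-C6 lags behind C7-C4.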